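The bonds to be made and broken can be read off the reaction as drawn: `C[N+:6](C)([O-:1])[CH:2]1CC(C(F)(F)F)(C(F)(F)F)[CH2:8]1>>C[N:6](C)[OH:1].FC(F)(F)C1(C(F)(F)F)C[CH:2]=[CH:8]1`. H8-O1 forms, H8-C8 breaks and C2-N6 breaks. In the same step C8-C2 rises to a double bond. As drawn, from left to right, this step is a Cope elimination.

What do the structures hold? The reactant has a four-membered carbon ring. C2 carries N6, and N6 bears two methyl groups and O1, with a positive formal charge on N6 and a negative one on O1. C8 is a ring neighbour of C2 and carries H8. The ring carbon next to C8 bears two trifluoromethyl groups, and a methylene group closes the ring back to C2. On the right of the arrow, O1 is still bonded to N6 and now carries the former H8, and neither atom has a formal charge. The four-membered ring remains, with a double bond between C2 and C8. One molecule has become two.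

Where were the structures of this step found? The saddle point and the minima on both sides were optimised at B3LYP-D3(BJ)/def2-SVP, in the gas phase. Every other level is a single point on those geometries. Two questions are open. What does going to another level do to the barrier? And how high is the barrier at each level? Unless something else is named, barriers are counted from the reactant at its lowest located minimum and given in electronic energy, in the gas phase, at B3LYP-D3(BJ)/def2-SVP.

Take the shifts one at a time, beginning with the level whose name stands closest to that of the geometry's own level. From B3LYP-D3(BJ)/def2-SVP to B3LYP/6-31G(d)//B3LYP-D3(BJ)/def2-SVP the barrier, counted from the reactant at its lowest located minimum, rises by 3.3 kcal/mol; both barriers are in electronic energy in the gas phase.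

The next level has another functional name and another basis set name. From B3LYP-D3(BJ)/def2-SVP to M06-2X/def2-TZVP//B3LYP-D3(BJ)/def2-SVP the barrier, counted from the reactant at its lowest located minimum, rises by 6.8 kcal/mol; both barriers are in electronic energy in the gas phase.

How high, then, are the barriers themselves? The row begins with a 23.5 kcal/mol barrier at B3LYP-D3(BJ)/def2-SVP in the gas phase, in electronic energy, above the reactant at its lowest located minimum. Next stands a 26.8 kcal/mol barrier at B3LYP/6-31G(d)//B3LYP-D3(BJ)/def2-SVP in the gas phase, in electronic energy, above the reactant at its lowest located minimum. Then comes a 30.3 kcal/mol barrier at M06-2X/def2-TZVP//B3LYP-D3(BJ)/def2-SVP in the gas phase, in electronic energy, above the reactant at its lowest located minimum.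

Now the reaction as a whole, from the reactant to the two separate products. The step comes out with a reaction energy of 17.7 kcal/mol at B3LYP-D3(BJ)/def2-SVP in the gas phase, in electronic energy, between the separate, relaxed molecules of the two sides. Next stands a reaction energy of 12.5 kcal/mol at B3LYP/6-31G(d)//B3LYP-D3(BJ)/def2-SVP in the gas phase, in electronic energy, between the separate, relaxed molecules of the two sides. Then comes a reaction energy of 16.9 kcal/mol at M06-2X/def2-TZVP//B3LYP-D3(BJ)/def2-SVP in the gas phase, in electronic energy, between the separate, relaxed molecules of the two sides.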